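Exam question: for the step `C[C:7](C#N)=[CH2:4].C[C:6](=[O:1])[O:9][OH:10]>>C[C@@:7]1(C#N)[CH2:4][O:10]1.C[C:6]([OH:1])=[O:9]`, how far along its path does the saddle point lie, how does that go with the reaction energy, and does this step go with its class?

In `[CH2:4]=[C:7](C)C#N`, C7 carries a methyl group and a cyano group, and a double bond joins it to C4. C4 is a methylene end: it bears two hydrogens and no other group, while C7 bears no hydrogen at all. In the second molecule, peracetic acid `C[C:6](=[O:1])[O:9][OH:10]`, C6 carries a methyl group, a double bond to O1 and a single bond to O9. O9 is joined to O10, and O10 holds H10, so the two oxygens O9 and O10 stand next to each other in a chain that ends in hydrogen.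

The step drawn here, read from left to right, is an epoxidation of an alkene by a peracid (the Prilezhaev reaction).

The account of the step runs over the atoms just named. O10 is the atom that passes to the alkene. On the carbon side, C4-O10 forms and C7-O10 forms, while C4-C7 drops to a single bond. C7, C4 and O10 are then joined to one another, so a ring closes: the epoxide `C[C@@:7]1(C#N)[CH2:4][O:10]1` has a three-membered ring of two carbons and one oxygen. In that ring C7 keeps its methyl group and its cyano group, and C4 keeps its two hydrogens. C7 now has four different neighbours: the methyl carbon, the cyano carbon, C4 and O10.

On the oxygen side, O10-O9 breaks, which parts O10 from the rest of the peracid. O10-H10 breaks as well, and H10-O1 forms, which moves the hydrogen across to the oxygen that was doubly bonded to C6. O9-C6 rises to a double bond and C6-O1 drops to a single bond. The remaining molecule is acetic acid `C[C:6](=[O:9])[OH:1]`, in which O1 is the hydroxyl oxygen and O9 the carbonyl oxygen. In all, three bonds form and two break, and the three changes of order come on top of these, all in the same step. The methyl group on C6 and the methyl and cyano groups on C7 stand unchanged on both sides of the arrow.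

At B3LYP-D3(BJ)/def2-SVP in the gas phase: electronic energies, counted from the complex of the two partners; a bond's progress is the share made of its change in Wiberg bond order between the path's two ends. The step has a barrier of 24.9 kcal/mol and a reaction energy of -48.4 kcal/mol. At the saddle point C4-O10 measures 1.84 Å (bond order 0.45), C7-O10 measures 2.27 Å (bond order 0.22), H10-O1 measures 1.60 Å (bond order 0.17), O10-H10 measures 1.02 Å (bond order 0.69) and O10-O9 measures 1.83 Å (bond order 0.51). At the saddle point the several forming and breaking bonds have come 29% of their way on the mean; its class, 120 steps computed alike, has a median of 28%, with eight of ten from 23% to 32%: this step lies inside that span. Of these steps the half with a reaction energy of -52.6 kcal/mol or under has its saddle points at a median of 27%, the other half at 29%: in this class the bonds have come less far at the saddle points of the more downhill steps; this step is of the less downhill half. From class to class: of the 87 classes computed alike, the third whose median reaction energies are the most downhill (-107.9 kcal/mol to -31.5 kcal/mol) has its classes' saddle points at a median of 27%, the middle third 39%, the third at the uphill end (-9.5 kcal/mol to +39.7 kcal/mol) 51%; this step's class, at -52.6 kcal/mol, is of the first third; for related steps textbooks know this direction, the more downhill the earlier the saddle point, as the Hammond postulate.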